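The first thought on seeing these structures goes to the small molecule on the right of the arrow: `Fc1cc(F)cc([C:2]2=[CH:3][CH2:6][N:7]=[N:1][CH2:9]2)c1>>Fc1cc(F)cc([C:2]([CH:3]=[CH2:6])=[CH2:9])c1.[N:7]#[N:1]`. The forecaster reasoned that losing dinitrogen should make this step very strongly downhill.

Take the drawing piece by piece, the way you would check a scheme before planning a reaction. The ring on the left has six atoms, four carbons and two nitrogens. Going round it from the carbon that bears the aryl group, the atoms are C2, C3, C6, N7, N1 and C9. C2 and C3 share a double bond, and so do N7 and N1. The aryl ring and its two fluorines stand outside the ring that changes and keep every bond they had. On the right of the arrow the ring is gone. Two bonds break, C6-N7 and C9-N1. C3-C2 drops to a single bond, while C3 and C6 now share a double bond, as do C2 and C9. C6 and C9 end up as the two methylene ends of the diene, and the two nitrogens leave joined by a triple bond.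

The step drawn here, read from left to right, is a retro-Diels-Alder loss of dinitrogen from a 3,6-dihydropyridazine to a diene.

The forecaster reasoned that so strongly downhill a step should have an early transition state. Both carbon-nitrogen bonds would be moderately stretched at that point. The forecaster expected the difluorophenyl group on C2 to stabilise any partial radical character at C2 and C9 as C9-N1 lengthened, a mistaken premise, since that character would lie on C9 and C3, the ends of the allyl unit, and not on the middle carbon that bears the aryl group. From that premise it reasoned that C9-N1 should be the longer of the two at the transition state. The forecaster inferred its barrier from the moderate heating it wrongly assumed rings of this kind need; they are known to lose dinitrogen without heating.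

Now to the calculation. The path runs in one stage. How much energy is in play? Barriers are counted from the minimum at the reactant end of the path; unless something else is named they are given in electronic energy, in the gas phase, at ωB97X-D/def2-TZVP//B3LYP-D3(BJ)/def2-SVP. Over the whole step the calculation gives a -33.4 kcal/mol reaction energy in electronic energy between the minima at the two ends of the path at ωB97X-D/def2-TZVP//B3LYP-D3(BJ)/def2-SVP in the gas phase. Next comes the climb to the saddle point. On the geometries optimised at B3LYP-D3(BJ)/def2-SVP, the saddle point's and those of the minima on both sides, the barrier in electronic energy above the minimum at the reactant end of the path in the gas phase comes to 9.8 kcal/mol at B3LYP-D3(BJ)/def2-SVP, 9.0 kcal/mol at B3LYP-D3(BJ)/6-31G(d), 12.2 kcal/mol at M06-2X/6-31G(d), 12.6 kcal/mol at ωB97M-V/def2-TZVP and 13.4 kcal/mol at ωB97X-D/def2-TZVP. The blind forecast of 28.0 kcal/mol for the barrier in electronic energy above the minimum at the reactant end of the path at ωB97X-D/def2-TZVP//B3LYP-D3(BJ)/def2-SVP in the gas phase came out 14.6 kcal/mol too high.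

The geometry is what a chemist wants to see next, beginning with the two bonds that break. The path opens with C6-N7 at 1.51 Å at the reactant end of the path and C9-N1 at 1.50 Å. The optimised saddle point has C6-N7 at 1.89 Å at the transition state. The forecast of 2.05 Å for C6-N7 came out 0.16 Å too long. The other breaking bond stands at C9-N1 at 1.78 Å. The forecast of 2.15 Å for C9-N1 came out 0.37 Å too long. Set side by side, C6-N7 at the transition state, 1.89 Å, is longer than C9-N1, 1.78 Å. The forecast that C9-N1 would be the longer of the two did not hold.

Bond orders are Wiberg bond orders in the IAO basis and charges are IAO charges, at B3LYP-D3(BJ)/def2-SVP. The saddle point carries a C6-N7 bond order of 0.55 at the transition state and a C9-N1 bond order of 0.62. Around the carbon chain the same structure has a C6-C3 bond order of 1.33, a C2-C9 bond order of 1.24 and a C3-C2 bond order of 1.49. The departing nitrogens are held by an N1-N7 bond order of 2.36.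

The charges on those nitrogens come next. The path opens with N1 with a charge of -0.09 e at the reactant end of the path and N7 with a charge of -0.09 e. The saddle point has N1 with a charge of -0.05 e at the transition state and N7 with a charge of -0.06 e. The two methylene carbons start as C6 with a charge of -0.19 e at the reactant end of the path and C9 with a charge of -0.19 e. At the saddle point the calculation has C6 with a charge of -0.22 e at the transition state and C9 with a charge of -0.21 e.

How far along are the breaking bonds? C6-N7 stands at 42% of its change in bond order, and C9-N1 stands at 35% of its change in bond order. The two breaking bonds have made 39% of their change in bond order on average. As to where the saddle point sits on the path, the blind forecast that the transition state would be early holds: the transition state is early.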